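`C[C:6]#[N+:2][O-:4].[CH2:3]=[O:7]>>C[C:6]1=[N:2][O:4][CH2:3][O:7]1`

`Cl[C:6]#[N+:2][O-:4].[CH2:3]=[O:7]>>Cl[C:6]1=[N:2][O:4][CH2:3][O:7]1`

Taken from left to right as drawn, each of the two reactions is a 1,3-dipolar cycloaddition of a nitrile oxide to a carbonyl group.

One group separates the two reactions: the methyl member has a methyl group on C6, and the chloro member has a chloro group there. On the left-hand side of each stand two molecules: a nitrile oxide, with C6 triply bonded to N2, a positive charge on N2 and a negative charge on O4, and formaldehyde, with C3 doubly bonded to O7. On the right-hand side of each stands one neutral molecule, a five-membered ring of C6, N2, O4, C3 and O7. This ring has two bonds that the left-hand side lacks: C6-O7 and O4-C3 are new. No link between two atoms is gone; C6-N2 is a double bond on the right-hand side, where the left-hand side has a triple bond, and O7-C3 drops to a single bond. On each side of both reactions, the changed group sits directly on C6, an atom whose bonds change.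

Only the medium changes; the reaction energies stay electronic and at B3LYP-D3(BJ)/def2-SVP; right-hand side less left-hand side, taken between the separate, relaxed molecules of the two sides: that is either member's reaction energy; the same structures, those optimised in the gas phase, are used in both media; lower means more negative or less positive, and a lower member is named only where the two differ by more than 1.0 kcal/mol.

The reaction energies in the gas phase are -36.7 kcal/mol (the methyl member) and -42.4 kcal/mol (the chloro member); the two differ by 5.7 kcal/mol, with the chloro member the lower.

In a conductor-like polarizable continuum model of acetonitrile, -34.4 kcal/mol is computed as the reaction energy of the methyl member, -41.0 kcal/mol as that of the chloro member, so that the chloro member lies 6.6 kcal/mol lower.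

On paper, the chloro member's reaction forwards and the methyl member's backwards add up to an exchange, whose energy is the chloro member's reaction energy less the methyl member's.

From the gas phase to the conductor-like model of acetonitrile, +2.3 kcal/mol is the shift of the methyl member's reaction energy and +1.4 kcal/mol that of the chloro member's; that takes the difference from -5.7 kcal/mol to -6.6 kcal/mol: a change of 0.9 kcal/mol.

Within the class (42 counted pairs from 42 reactions), one reaction energy shifts by 2.7 kcal/mol and a pair's difference by 0.4 kcal/mol (median sizes); in eight pairs out of ten the difference changes by 0.7 kcal/mol at most; for the 40 pairs that can be ranked in the gas phase, the ranking in the conductor-like model of acetonitrile is the same in 37, reversed in none and too close to call in 3; this pair was itself counted for the class.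

For one more pair from the class, take the difference in the conductor-like model of acetonitrile to be its value in the gas phase: within 0.7 kcal/mol of that value eight times out of ten; of the 40 ranked pairs the ranking survives in 37; one reaction energy alone shifts by 2.7 kcal/mol in the median, at least double the 0.4 kcal/mol of a difference; the accuracy of the continuum model is not what these counts test.

For this pair the rule is off by 0.9 kcal/mol, a miss outside the 0.7 kcal/mol that covers eight pairs in ten; and the chloro member keeps the lower reaction energy from the gas phase to the conductor-like model of acetonitrile.

How often such an estimate holds was counted on some computed cases of the class; for further cases it may hold less often.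

With the geometries unchanged, a better level, ωB97M-V/def2-TZVP, gives gas-phase reaction energies of -44.1 kcal/mol for the methyl member and -50.9 kcal/mol for the chloro member.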